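`C[C:3]1(C)[C:1](=O)[CH:2]=[C:6]1c1ccccc1F`

Two methyl groups sit on C3, the carbonyl oxygen on C1, one hydrogen on C2 and an ortho-fluorophenyl group on C6. As drawn: `C[C:3]1(C)[C:1](=O)[CH:2]=[C:6]1c1ccccc1F>>C[C:3](C)=[C:6](c1ccccc1F)[CH:2]=[C:1]=O`. The step drawn here, read from left to right, is an electrocyclic ring opening of a cyclobutenone to a vinylketene. The reactant `C[C:3]1(C)[C:1](=O)[CH:2]=[C:6]1c1ccccc1F` is a four-membered ring running C1, C2, C6, C3 and back to C1, with a ketone at C1 and the ring double bond between C2 and C6. The product `C[C:3](C)=[C:6]([CH:2]=[C:1]=O)c1ccccc1F` carries the aryl ring on an open chain of four carbons, C1, C2, C6 and C3, with the ketene at the C1 end and an alkene at the C3 end. C1-C3 breaks, which opens the ring. The drawing joins no atoms that were unbonded on the left. C1-C2 rises to a double bond, and C1 now has double bonds to both of its partners, C2 and oxygen. C6-C3 rises to a double bond, and C3 and C6 are the alkene pair, with four carbon substituents between them. C2-C6 drops to a single bond, and that single bond links the alkene to the ketene. Electronic energies in the gas phase are used throughout; reaction energies are differences between the reactant and the product, each at its lowest located minimum; both levels are run on one set of geometries, from B3LYP-D3(BJ)/def2-SVP. At B3LYP-D3(BJ)/def2-SVP this step's reaction energy is 2.2 kcal/mol; at ωB97M-V/def2-TZVP it is 3.3 kcal/mol; the shift is +1.1 kcal/mol. For this class (919 counted steps), the same change of level shifts the reaction energy by +2.6 kcal/mol in the median, by +1.2 kcal/mol to +4.1 kcal/mol in eight of ten; among those counted, this step lies under that span. For a further step in this class, the reaction energy at ωB97M-V/def2-TZVP is estimated as the one at B3LYP-D3(BJ)/def2-SVP plus 2.6 kcal/mol, usually to within 1.5 kcal/mol, that span's farthest reach from its median; such a margin covers the move from one level to the other and says nothing of the error left at the second. Worked on this step, 2.2 kcal/mol plus 2.6 kcal/mol makes 4.8 kcal/mol; at ωB97M-V/def2-TZVP the calculation gives 3.3 kcal/mol; the difference, 1.5 kcal/mol, is inside the margin; a step beyond the span's end nearer the median can still lie inside the margin, which is the span's longer side.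

How often such an estimate holds was counted on some computed cases of the class; for further cases it may hold less often.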